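In `Fc1ccc([N:7]=[N+:6]=[N-:5])cc1.C[C:9]#[C:2]CO>>C[c:9]1[n:7](-c2ccc(F)cc2)[n:6][n:5][c:2]1CO`, the aryl ring sits on N7 of the azide, with a fluorine para to N7, and the alkyne carries a methyl group on C9 and a hydroxymethyl group on C2. The step drawn here, read from left to right, is a 1,3-dipolar cycloaddition of an azide to an alkyne. The azide is a chain of three nitrogens, with N7 at one end, N5 at the other and N6 in the middle; N6 bears a formal positive charge and N5 a formal negative charge. The alkyne is an open-chain alcohol with its triple bond between C9 and C2. The right side holds one molecule, a triazole: a ring of five atoms made up of N7, N6, N5, C2 and C9, with no formal charge on any of them. Two bonds are new on the product side: N7-C9 forms and N5-C2 closes the ring. The drawing pairs the ends in one orientation: the nitrogen bearing the aryl ring binds the carbon bearing the methyl group, and the chain-end nitrogen binds the carbon bearing the hydroxymethyl group. What is gone is the triple bond between C9 and C2 and the two double bonds of the azide, N7-N6 and N6-N5; each of these three atom pairs stays joined as a ring bond of the triazole. The class is one in which two molecules become one; everything here is at B3LYP-D3(BJ)/def2-SVP in the gas phase, the geometries and harmonic frequencies too; each reaction energy is the difference between the separate, relaxed molecules of the two sides: what the product side has, less what the reactant side has; free energies are for ideal gases at 298.15 K, each species at 1 atm. This step's reaction energy: -71.8 kcal/mol in electronic energy, -51.8 kcal/mol in free energy; the correction is +20.0 kcal/mol. +16.6 kcal/mol is the entropy term by itself: two freely moving molecules have become one, which trades translation and rotation for vibration; beside the entropy term stands +3.4 kcal/mol of zero-point energy and thermal enthalpy. For the 22,021 computed steps of whatever class in which two molecules become one, the largest with 28 non-hydrogen atoms, +18.1 kcal/mol is the median correction, and from +16.1 kcal/mol to +19.7 kcal/mol lie four in five; without a class to go by, the estimate is the electronic reaction energy plus 18.1 kcal/mol, give or take 2.0 kcal/mol. The margin is too narrow for some kinds of joining, though, whose correction is only about 15 kcal/mol. For the 427 steps counted in this class alone the correction has a median of +18.3 kcal/mol and spans +16.9 kcal/mol to +19.8 kcal/mol in four cases of five; the step told here stands over that range. On a further step of the class the estimate of the reaction energy in free energy is its electronic reaction energy plus 18.3 kcal/mol, give or take 1.5 kcal/mol, as far as that range reaches from the median; such a margin covers the correction alone and says nothing of how accurate either reaction energy is. Here the rule by the count of molecules yields -53.7 kcal/mol and the calculation -51.8 kcal/mol: a gap of 1.9 kcal/mol, inside that rule's margin of 2.0 kcal/mol. With the class's median instead, -71.8 kcal/mol plus 18.3 kcal/mol makes -53.5 kcal/mol, 1.7 kcal/mol away from the computed -51.8 kcal/mol, outside the class's margin of 1.5 kcal/mol; the nearer estimate is the class's.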